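How high is the barrier of this fragmentation, and what does its transition state look like?

Let us start with what the forecaster had in front of it. The forecaster saw the structures, the bonds that change, the level and the medium; it saw no number of the calculation. You can stand in the same place, so here is the step as drawn: `N/[C:5](=[CH:2]/[CH3:8])[CH:6](O)[CH3:7]>>N/[C:5]([CH:2]=[CH2:8])=[CH:6]\O.[CH4:7]`.

Read the drawing slowly. C5 bears the amino group and is double-bonded to C2. C2 bears C8, a methyl carbon that holds H8. C6 is joined to C5 and bears the hydroxyl group and a second methyl carbon, C7. In this step C7-H8 forms, while C8-H8 breaks and C6-C7 breaks. C8-C2 rises to a double bond, C5-C2 drops to a single bond, and C6-C5 rises to a double bond. What leaves is methane. The atoms H8, C8, C2, C5, C6 and C7 make up a ring of six atoms at the transition state.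

Now follow the forecaster's thinking. The forecaster reasoned that losing methane by this route would be costly. It reasoned that a strong carbon-carbon bond and a carbon-hydrogen bond would both have to be largely broken before the new pi bonds were fully formed. The forecaster thought methyl a poor acceptor of hydrogen. It expected some relief from the amino and hydroxyl groups through conjugation in the emerging product. The forecaster judged that the cost would still outweigh this relief. The forecaster argued that strong bonds and extensive reorganisation should place the transition state well along the path toward products. It expected a late transition state. It also expected C6-C7 to be stretched far beyond a normal single bond, with C7-H8 already fairly short.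

Now we can turn to the calculation, and one convention comes along with it: energies are given in electronic energy at ωB97M-V/def2-TZVP//B3LYP-D3(BJ)/def2-SVP in the gas phase, unless something else is named, and a barrier is counted from the minimum at the reactant end of the path. Take the two ends of the path to begin with, where the calculation gives a reaction energy of 18.2 kcal/mol in electronic energy between the minima at the two ends of the path at ωB97M-V/def2-TZVP//B3LYP-D3(BJ)/def2-SVP in the gas phase. The climb itself comes out as a barrier of 77.7 kcal/mol in electronic energy above the minimum at the reactant end of the path at ωB97M-V/def2-TZVP//B3LYP-D3(BJ)/def2-SVP in the gas phase. The blind forecast of 66.0 kcal/mol for the barrier in electronic energy above the minimum at the reactant end of the path at ωB97M-V/def2-TZVP//B3LYP-D3(BJ)/def2-SVP in the gas phase came out 11.7 kcal/mol too low.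

Next, the geometry, beginning with the carbon-carbon bond that breaks. The path starts with C6-C7 at 1.53 Å at the reactant end of the path. Next comes C6-C7 at 2.40 Å at the transition state. The forecast of 2.15 Å for C6-C7 came out 0.25 Å too short.

Turn to the bond that forms. The path ends with C7-H8 at 1.10 Å at the product end of the path. On the way there stands C7-H8 at 1.52 Å at the transition state. The forecast of 1.45 Å for C7-H8 came out 0.07 Å too short, which counts as a hit.

The hydrogen has a bond to leave as well, and the path starts with C8-H8 at 1.11 Å at the reactant end of the path. Next comes C8-H8 at 1.29 Å at the transition state. C7-H8 at the transition state, 1.52 Å, is longer than C8-H8, 1.29 Å.

For the look of the transition state we need bond orders and charges, and the charges are IAO charges and the bond orders are of Wiberg's kind, in the IAO basis, at B3LYP-D3(BJ)/def2-SVP. The three bonds that form or break carry a bond order of 0.38 for C7-H8 at the transition state, a bond order of 0.57 for C8-H8 and a bond order of 0.35 for C6-C7. The carbon chain carries a bond order of 1.29 for C8-C2, a bond order of 1.47 for C5-C2 and a bond order of 1.31 for C6-C5. The bond order of C6-C7 at the transition state, 0.35, is smaller than that of C8-H8, 0.57.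

Look at the charges atom by atom. The departing carbon carries a charge of -0.40 e on C7 at the reactant end of the path, and then a charge of -0.55 e on C7 at the transition state. The migrating hydrogen carries a charge of 0.12 e on H8 at the reactant end of the path, and then a charge of 0.15 e on H8 at the transition state. The carbon that gives up this hydrogen carries a charge of -0.38 e on C8 at the reactant end of the path, and then a charge of -0.38 e on C8 at the transition state. The carbon bearing the hydroxyl group carries a charge of 0.10 e on C6 at the reactant end of the path, and then a charge of 0.11 e on C6 at the transition state.

That leaves the question of how far each bond has come. C7-H8 has made 38% of its change in bond order. C8-H8 has made 40% of its change in bond order. C6-C7 has made 66% of its change in bond order. The three forming and breaking bonds have made 48% of their change in bond order on average. The blind forecast that the transition state would be late does not hold: the transition state is central.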